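The first thought on seeing the two structures would be to ask what they have to do to each other. They are drawn as `C[C:1](=[CH2:8])[C:3](Cl)=[CH2:2].FC(F)C[CH:7]=[O:9]>>C[C:1]1=[C:3](Cl)[CH2:2][C@@H:7](CC(F)F)[O:9][CH2:8]1`. The step drawn here, read from left to right, is a hetero-Diels-Alder reaction of a diene with a heterodienophile. Partner A is `[CH2:8]=[C:1](C)[C:3](=[CH2:2])Cl`, which bears C1, C2, C3 and C8, and partner B is `[O:9]=[CH:7]CC(F)F`, which bears C7 and O9.

The drawing demands two new bonds, C2-C7 and C8-O9, and a six-membered ring closes with O9 in it. C3-C1 rises to a double bond, while C2-C3, C1-C8 and C7-O9 each drop to a single bond. C1 carries the methyl group, C3 the chlorine, and C7 a difluoroethyl side chain.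

The forecaster reasoned that a plain aldehyde and a plain diene would get no help from strong donor-acceptor matching. It thought the methyl group and the chlorine would enrich the diene slightly. The forecaster argued that the difluoromethyl group would make the aldehyde a somewhat better acceptor. The forecaster concluded with one figure for the barrier from these points. The forecaster expected the two new bonds to form very unevenly. It reasoned that C2-C7 should be well advanced because C7 would be the electrophilic site. The oxygen end should be the poorer partner for carbon, and its lone pairs should repel the π cloud of the diene. The forecaster inferred that C8-O9 should stay considerably longer than C2-C7. With one bond advanced and the other far from formed, the transition state should sit near the middle of the path.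

What has to be known before any of this can be tested? A saddle point has to exist, and the calculation finds one with a single imaginary frequency of 556i cm-1. Does the path pause on the way? Along the path the bonds change in one stage.

Next, the energy has to be fixed. What follows is electronic energy at ωB97X-D/def2-TZVP on geometries from B3LYP-D3(BJ)/def2-SVP in the gas phase, with each barrier counted from the separated molecules, wherever nothing else is named. Where do the two ends of the step lie relative to each other? Between them stands a -32.2 kcal/mol reaction energy in electronic energy between the separate, relaxed molecules of the two sides at ωB97X-D/def2-TZVP//B3LYP-D3(BJ)/def2-SVP in the gas phase. And how high is the pass? The climb comes out as a 24.4 kcal/mol barrier in electronic energy above the separated molecules at ωB97X-D/def2-TZVP//B3LYP-D3(BJ)/def2-SVP in the gas phase. The blind forecast of 26.5 kcal/mol for the barrier in electronic energy above the separated molecules at ωB97X-D/def2-TZVP//B3LYP-D3(BJ)/def2-SVP in the gas phase was 2.1 kcal/mol too high.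

Which frontier orbitals lie nearest each other across the two partners? Partner A offers the HOMO of partner A at -6.7 eV at B3LYP-D3(BJ)/def2-SVP, and partner B offers the LUMO of partner B at -1.2 eV at B3LYP-D3(BJ)/def2-SVP. The gap from the HOMO of partner A to the LUMO of partner B at B3LYP-D3(BJ)/def2-SVP, 5.5 eV, is smaller than the gap from the HOMO of partner B to the LUMO of partner A at B3LYP-D3(BJ)/def2-SVP, 6.7 eV.

Now the geometry of the saddle point. The new carbon-carbon bond appears as C2-C7 measuring 2.01 Å at the transition state. The forecast of 2.05 Å for C2-C7 was 0.04 Å too long, which counts as a hit. The carbon-oxygen bond needs the same check, and the computed geometry has C8-O9 measuring 2.11 Å. The forecast of 2.50 Å for C8-O9 was 0.39 Å too long. A scale for those distances comes from the other end: C2-C7 measuring 1.53 Å at the product end of the path and C8-O9 measuring 1.41 Å.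

Distance alone leaves open how much bonding is present. By bond order is meant the Wiberg bond order in the IAO basis, by charge the IAO charge, at B3LYP-D3(BJ)/def2-SVP. The two forming bonds show C2-C7 with a bond order of 0.49 at the transition state and C8-O9 with a bond order of 0.31. The diene framework carries C3-C1 with a bond order of 1.34, C2-C3 with a bond order of 1.39 and C1-C8 with a bond order of 1.48. Partner B keeps C7-O9 with a bond order of 1.44.

Which of the new bonds does the imaginary mode stretch? C2-C7 makes up 71% of the stretching of the two forming bonds in the imaginary mode, and C8-O9 makes up 29% of the stretching of the two forming bonds in the imaginary mode. At the transition state, C8-O9 is less advanced than C2-C7. How far along the whole change does that put the saddle point? C2-C7 has covered 49% of the way to its product bond order at the transition state, and C8-O9 has covered 32% of the way to its product bond order. On average the two forming bonds stand at 41% of their change in bond order. The blind forecast that the transition state would be central holds: the transition state is central.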